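`N#CC[N:6]=[N+:9]=[N-:4].CC(=O)N[CH:1]=[CH2:2]`

N6-C1 and N4-C2 are the two bonds that have to be made in `N#CC[N:6]=[N+:9]=[N-:4].CC(=O)N[CH:1]=[CH2:2]>>CC(=O)N[C@H:1]1[N:6](CC#N)[N:9]=[N:4][CH2:2]1`. Every atom of the two reactants reappears in the one product, and no bond is cut outright. C1-C2 drops to a single bond, and N6-N9 drops to a single bond. N9-N4 is drawn as a double bond on both sides, and the formal charges of the left side are gone on the right.

The step drawn here, read from left to right, is a 1,3-dipolar cycloaddition of an azide to an alkene.

What does the azide bring to the reacting atoms? `N#CC[N:6]=[N+:9]=[N-:4]` holds a chain of three nitrogens, N6, N9 and N4, with a formal positive charge on N9 and a formal negative charge on N4. N6 alone carries a substituent: a methylene carbon, which in turn bears a cyano group. N4 is the terminal nitrogen of the chain and carries nothing further.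

What does the alkene bring? `[CH2:2]=[CH:1]NC(C)=O` has its double bond between C1 and C2. C1 bears one hydrogen and the nitrogen of an acetamide group. That nitrogen, bonded directly to C1, carries a hydrogen and an acetyl group. C2 is a methylene end with two hydrogens and no substituent.

Which end of the azide meets which end of the alkene? The drawn product settles that. N6, the nitrogen with the cyanomethyl group, is joined to C1, the carbon with the amide nitrogen. N4, the terminal nitrogen, is joined to the methylene end C2.

What does the product look like? Read around the ring of `CC(=O)N[C@@H:1]1[CH2:2][N:4]=[N:9][N:6]1CC#N`, the atoms run C1, N6, N9, N4, C2 and back to C1, a ring of five atoms with its double bond between N9 and N4. The cyanomethyl group on N6 and the amide nitrogen on C1 stand on neighbouring ring atoms. C2 is now a ring methylene. C1 has four different neighbours, namely hydrogen, the amide nitrogen, N6 and C2, and it is drawn as a stereocentre of one configuration.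

How are the new bonds made? N6-C1 and N4-C2 are made in the same step, and at the saddle point the reacting atoms C1, C2, N4, N9 and N6 form a ring of five atoms.

A bond's progress is the share made of its change in Wiberg bond order from end to end of the path; the energies, electronic, in the gas phase, at B3LYP-D3(BJ)/def2-SVP, count from the complex of the two partners. The step has a barrier of 16.7 kcal/mol and a reaction energy of -22.2 kcal/mol. The saddle point has N6-C1 at 2.25 Å (bond order 0.26) and N4-C2 at 2.07 Å (bond order 0.41). At the saddle point the two forming bonds have come 34% of their way on the mean; its class, 434 steps computed alike, has a median of 35%, with eight of ten from 26% to 39%: this step lies inside that span. These steps split at their median reaction energy, -21.0 kcal/mol: the more downhill half has its saddle points at a median of 34%, the other half at 37%: in this class the bonds have come less far at the saddle points of the more downhill steps; this step is of the more downhill half. Three classes computed alike, in the order of their median reaction energies, each with that median and with the median of how far the bonds have come at its saddle points: 120 steps of the kind a 1,3-dipolar cycloaddition of an azomethine imine to an alkene: -37.5 kcal/mol, 31%; this step's own class, 434 steps: -21.0 kcal/mol, 35%; 284 steps of the kind a four-electron ring opening of a 1-azetine: -6.2 kcal/mol, 46%. Eight of ten or more of the steps of this step's class keep within 9 points of its median; allow for as much on a next step of the class; less far the more downhill that next step is.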